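Which bonds have to be made and broken between the labelled atoms of `COC(=O)C[C:1]1=[C:9](Cl)[CH2:6][C:2](=[O:5])[CH2:4]1>>COC(=O)C[C:1]([C:9](Cl)=[CH2:6])=[CH2:4].[C-:2]#[O+:5]`? As drawn, from left to right, this step is a cheletropic loss of carbon monoxide from a cyclic ketone to a diene.

Two bonds break: C6-C2 and C4-C2. These are all the carbon-carbon bonds that C2 has, so C2 ends up bound to O5 alone. As drawn, no bond forms between atoms that are unbonded in the reactant. What is made is bond order, and four bonds change theirs.

Which molecule holds these bonds? The reactant `COC(=O)C[C:1]1=[C:9](Cl)[CH2:6][C:2](=[O:5])[CH2:4]1` is a ketone with a five-membered carbon ring. Going round the ring, the atoms run C1, C9, C6, C2, C4, with C4 bonded back to C1. The ring double bond joins C1 and C9, and the carbonyl group, C2 with O5, stands on the opposite side of the ring, between the two methylene carbons C6 and C4.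

What sits at the reacting atoms? C9 bears a chlorine atom. C1 bears a side chain, a methylene group linked to a methyl ester. C6 and C4 bear two hydrogens each, while C1, C9 and C2 bear none. The chlorine atom and the side chain have no bond among those that change.

How do the remaining bonds change? C9-C1 drops to a single bond. C6-C9 rises to a double bond, and C1-C4 rises to a double bond. C2-O5 goes from the double bond of the ketone to a triple bond.

What is new in the products? The ring is gone, and four of its five carbons, C1, C9, C6 and C4, stay in the open-chain diene `[CH2:6]=[C:9](Cl)[C:1](=[CH2:4])CC(=O)OC`, where C6 and C4 are now methylene ends. Beside it stands `[C-:2]#[O+:5]`, a molecule of two atoms, with a formal negative charge on C2 and a formal positive charge on O5.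

B3LYP-D3(BJ)/def2-SVP for energies, geometries and harmonic frequencies alike, an ideal gas at 298.15 K and 1 atm; in this class one molecule passes through the saddle point, and barriers count from the reactant at its lowest located minimum. Added here are the changes in zero-point energy and thermal enthalpy and the entropy term, which is minus the temperature times the change in entropy. In electronic energy 55.2 kcal/mol, in free energy 53.2 kcal/mol: this reaction's correction comes to -2.0 kcal/mol. The entropy term alone comes to -0.1 kcal/mol: a single molecule keeps its translation and nearly all its rotation on the way to the saddle point. 383 reactions of the class are counted: their median correction is -3.0 kcal/mol, and four of five run from -3.6 kcal/mol to -2.4 kcal/mol; here it lies over that range. A margin of 0.6 kcal/mol around the electronic barrier less 3.0 kcal/mol took in at least four in five of these reactions: keep it for a further reaction. 55.2 kcal/mol less 3.0 kcal/mol leaves 52.2 kcal/mol; computed: 53.2 kcal/mol; the gap, 1.0 kcal/mol, lies outside the margin.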